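`COC(OC)[C@@:6]1(C)[CH2:2][C:1](=O)[O:3]1`

Bonds to account for: C2-C1 breaks, C6-O3 breaks, C2-C6 rises to a double bond, and O3-C1 rises to a double bond. Those four are every bond of the ring in the reactant, `COC(OC)[C@@]1(C)CC(=O)O1`, and no new bond joins atoms that were apart. The whole reaction with labels: `COC(OC)[C@@:6]1(C)[CH2:2][C:1](=O)[O:3]1>>COC(OC)[C:6](C)=[CH2:2].O=[C:1]=[O:3]`.

The reactant is a four-membered ring of three carbons and one oxygen, a cyclic ester. Going round it with the labels, `COC(OC)[C@@:6]1(C)[CH2:2][C:1](=O)[O:3]1`: C1 is the carbonyl carbon, carrying its exocyclic oxygen and joined to the ring oxygen O3 and to C2. C2 is a plain methylene with two hydrogens. C6 is the ring atom between C2 and O3, and it is the substituted corner. A methyl group and a dimethoxymethyl group sit on it, so it has no hydrogen, and with four different neighbours it is a stereocentre, drawn as one configuration. The dimethoxymethyl group is one carbon bearing one hydrogen and two methoxy groups, an acetal carbon attached directly to C6. Nothing changes inside that group as drawn.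

Two molecules come out of one. C1 and O3 leave with the carbonyl oxygen as carbon dioxide, `O=C=O`. The other fragment is the alkene `[CH2:2]=[C:6](C)C(OC)OC`, with C6 and C2 as its two alkene carbons. C2 ends up as the terminal methylene, still with its two hydrogens. C6 keeps the methyl group and the dimethoxymethyl group, so the acetal carbon is now attached directly to the double bond, and C6 is no longer a stereocentre. Every hydrogen stays on the carbon it started on, and no drawn structure carries a formal charge.

As drawn, this reaction is a loss of carbon dioxide from a beta-lactone ([2+2] cycloreversion to an alkene); a card of that class is counted over 30 such reactions that we have computed ourselves, each with a path that joins its two ends; all of them start from a 4,4-disubstituted beta-lactone, and vary in the group on the ring carbon of the beta-lactone that bears the ring oxygen and a methyl group. A barrier counts from the minimum at the reactant end of the path; all energies are electronic, at ωB97M-V/def2-TZVP//B3LYP-D3(BJ)/def2-SVP in the gas phase. On the card the middle eight tenths of the barriers run from 36.6 kcal/mol to 41.0 kcal/mol, around a median of 38.9 kcal/mol. With each member left out in turn, the median of the others misses its barrier by 1.5 kcal/mol on the mean and comes within two kcal/mol for 70% of them. Made without this reaction, the estimate is 38.9 kcal/mol. The calculation gives a barrier of 39.9 kcal/mol. Among the card's barriers this one lies inside the span that holds eight of ten. At 1.0 kcal/mol too low, the estimate's miss is about as large as the card's mean error of 1.5 kcal/mol. At the saddle point, for C2-C1 eight of ten of the card's reactions have 1.69 Å to 1.76 Å, the card estimates 1.73 Å, and the calculation gives 1.76 Å; for C6-O3 eight of ten of the card's reactions have 2.18 Å to 2.29 Å, the card estimates 2.23 Å, and the calculation gives 2.20 Å. By how far its bonds have changed, this is a central transition state.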